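Read the two molecules as drawn. In `Br[c:1]1o[cH:7][cH:9][cH:4]1` a five-membered ring holds one oxygen and four carbons; C1 bears the bromine, and C7, on the other side of the ring oxygen, bears a hydrogen. In `O=C/[CH:2]=[CH:6]/C(F)(F)F` the double bond C6-C2 has the aldehyde group on C2 and the trifluoromethyl group on C6.

Which bonds must change? C1-C6 forms and C7-C2 forms. C4-C9 rises to a double bond, while C1-C4, C9-C7 and C6-C2 each drop to a single bond. The product is `O=C[C@H:2]1[C@H:7]2O[C@:1](Br)([CH:4]=[CH:9]2)[C@@H:6]1C(F)(F)F`, with the oxygen as a bridge. The reacting atoms form a ring of six atoms at the transition state, and the path treated is the exo one with the aldehyde s-cis.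

How high should the barrier be? The forecaster reasoned that the aldehyde and trifluoromethyl groups leave the alkene short of electrons, and that the ring oxygen lets the furan supply them. It reasoned that the furan would have to give up its cyclic stabilisation on the way to the saddle point. The forecaster thought that a quaternary centre at C1 and the trifluoromethyl group at C6 would add cost. For the reaction energy, the forecaster argued that two sigma bonds replacing two pi bonds should release energy, and that the lost stabilisation and the bridge would take back a part of it.

A convention comes before any energy: energies are given in electronic energy at ωB97M-V/def2-TZVP//B3LYP-D3(BJ)/def2-SVP in the gas phase, unless something else is named, and a barrier is counted from the separated molecules. For this saddle point the calculation finds a 15.9 kcal/mol barrier in electronic energy above the separated molecules at ωB97M-V/def2-TZVP//B3LYP-D3(BJ)/def2-SVP in the gas phase. On the height of the step, the blind forecast of 22.0 kcal/mol for the barrier in electronic energy above the separated molecules at ωB97M-V/def2-TZVP//B3LYP-D3(BJ)/def2-SVP in the gas phase lies 6.1 kcal/mol over the calculated value.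

What does the product side give? The adduct lies at a reaction energy in electronic energy between the separate, relaxed molecules of the two sides at ωB97M-V/def2-TZVP//B3LYP-D3(BJ)/def2-SVP in the gas phase that comes to -16.9 kcal/mol. The blind forecast of -13.0 kcal/mol for the reaction energy in electronic energy between the separate, relaxed molecules of the two sides at ωB97M-V/def2-TZVP//B3LYP-D3(BJ)/def2-SVP in the gas phase lies 3.9 kcal/mol over the calculated value.

From where else can the count start? The two partners form a complex, and from it the same saddle point has a 20.0 kcal/mol barrier in electronic energy above the complex of the two partners at ωB97M-V/def2-TZVP//B3LYP-D3(BJ)/def2-SVP in the gas phase. At the geometry's own level, counted from the complex of the two partners the barrier in electronic energy at B3LYP-D3(BJ)/def2-SVP in the gas phase is 6.8 kcal/mol higher than counted from the separated molecules. Keep basis-set superposition in mind: with a double-zeta basis, partners that sit close use each other's basis functions, so the complex and the saddle point both come out a few kcal/mol too low relative to the separated molecules.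

What do other levels make of the same geometries? Set side by side, on the geometries optimised at B3LYP-D3(BJ)/def2-SVP, the saddle point's and those of the minima on both sides, the barrier in electronic energy above the separated molecules in the gas phase comes to 11.7 kcal/mol at B3LYP-D3(BJ)/def2-SVP, 17.3 kcal/mol at B3LYP-D3(BJ)/def2-TZVP, 8.3 kcal/mol at PBE0-D3(BJ)/def2-SVP, 19.8 kcal/mol at ωB97X-D/def2-TZVP and 15.9 kcal/mol at ωB97M-V/def2-TZVP. With the functional kept, going from B3LYP-D3(BJ)/def2-SVP to B3LYP-D3(BJ)/def2-TZVP//B3LYP-D3(BJ)/def2-SVP, in electronic energy in the gas phase, raises the barrier, counted from the separated molecules, by 5.6 kcal/mol. With the basis kept, going from B3LYP-D3(BJ)/def2-SVP to PBE0-D3(BJ)/def2-SVP//B3LYP-D3(BJ)/def2-SVP, in electronic energy in the gas phase, lowers the barrier, counted from the separated molecules, by 3.4 kcal/mol. For the remaining comparison, going from B3LYP-D3(BJ)/def2-SVP to ωB97X-D/def2-TZVP//B3LYP-D3(BJ)/def2-SVP, in electronic energy in the gas phase, raises the barrier, counted from the separated molecules, by 8.1 kcal/mol.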